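What sits at the reacting atoms in `CC(=O)OC[C@:8]1([F:4])[N:7]=[N:5]1>>CC(=O)OC[C:8][F:4].[N:7]#[N:5]`? C8, the ring carbon, bears the fluorine F4 and a methylene group; that methylene is tied through oxygen to the acetyl group of an acetate ester. N7 and N5 bear no substituent.

As drawn, from left to right, this step is a loss of dinitrogen from a diazirine to a carbene.

Which molecules stand on each side? The left side holds one, `CC(=O)OC[C:8]1([F:4])[N:7]=[N:5]1`, with a three-membered ring of one carbon and two nitrogens, the nitrogens joined by a double bond. The right side holds two: the carbene `CC(=O)OC[C:8][F:4]`, whose carbene carbon is C8, and dinitrogen `N#N`.

Which bonds are gone, and which are new? C8-N7 breaks and C8-N5 breaks, and the ring opens with them. No bond forms between atoms that were apart on the left. N7-N5, drawn double on the left, is drawn triple on the right. C8 has four bonds as drawn on the left and two on the right.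

The level is B3LYP-D3(BJ)/def2-SVP in the gas phase, for geometries and harmonic frequencies too; for both reaction energies the reactant side's energy is taken off the product side's: a difference between the separate, relaxed molecules of the two sides; throughout this class one molecule becomes two; each species counts as an ideal gas at 1 atm, 298.15 K. The correction of this step is -14.1 kcal/mol: its reaction energy is 11.8 kcal/mol in electronic energy and -2.3 kcal/mol in free energy. By itself the entropy term is -11.1 kcal/mol: each of the two products has translation and rotation of its own, where the one reactant had a single share; beside the entropy term stands -3.0 kcal/mol of zero-point energy and thermal enthalpy.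

Taking every class together, over 8,144 computed steps in which one molecule becomes two, none larger than 24 non-hydrogen atoms, the middle one of the corrections is -15.1 kcal/mol; four in five stay between -17.1 kcal/mol and -13.3 kcal/mol; for a similar step of a class not counted here: take 15.1 kcal/mol off its electronic reaction energy; margin 2.0 kcal/mol. That margin comes from the steps counted, most of which lose a small molecule, and does not hold for every class: many steps that split a molecule take off about 18 kcal/mol.

Among 107 counted steps of this class the median correction is -14.3 kcal/mol; -14.8 kcal/mol to -12.9 kcal/mol holds four in five; this step lies inside that range. To estimate the reaction energy in free energy of a further step of this class, take 14.3 kcal/mol off its electronic reaction energy and allow 1.4 kcal/mol, as far as that range reaches from the median; such a margin covers the correction alone and says nothing of how accurate either reaction energy is.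

On this step the coarser rule gives -3.3 kcal/mol against -2.3 kcal/mol computed: 1.0 kcal/mol apart, inside the coarser rule's margin of 2.0 kcal/mol. The class's rule, worked likewise: 11.8 kcal/mol less 14.3 kcal/mol gives -2.5 kcal/mol, 0.2 kcal/mol from the computed -2.3 kcal/mol, inside the class's margin of 1.4 kcal/mol; here the class's rule comes nearer. On the same geometries the more reliable ωB97M-V/def2-TZVP gives this step an electronic reaction energy of +5.4 kcal/mol.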